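The forecaster could see the structures, the bonds that change, the level and the medium of the calculation, and it had no number from that calculation: no energy, no length and no bond order. The step as drawn is `C[C@@H]1C[C@:1]2(N(C)C)[N:3]=[N:4][C@H:9]1[N:7]=[N:6]2>>C[C@@H]1C[C:1](N(C)C)=[N:3][N:4]=[CH:9]1.[N:7]#[N:6]`. The step drawn here, read from left to right, is a retro-Diels-Alder loss of dinitrogen from the bridged adduct of an azine and an alkene or allene.

The reactant is a bicyclic cage with C1 and C9 as its bridgeheads. Three bridges of two atoms each join them: N3 and N4 in one, N6 and N7 in the second, and a methylene and a methyl-bearing methine in the third. C1 carries the dimethylamino group, and C9 carries a hydrogen. C1-N6 and N7-C9 break, so the N6-N7 unit leaves as dinitrogen. C1-N3 rises to a double bond, C9-N4 rises to a double bond, N6-N7 rises to a triple bond, and N4-N3 drops to a single bond. What remains is a six-membered ring of C1, N3, N4, C9 and the two carbons of the third bridge.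

From these structures the forecaster reasoned toward a transition state. It reasoned that the lone pair of the amino nitrogen should help C1 as C1-N6 lengthens. It expected C1-N6 to be stretched more than N7-C9 at the transition state, with no such group on C9. The forecaster judged the step strongly exergonic, with free dinitrogen and two new conjugated carbon-nitrogen double bonds as the gain. It concluded that the transition state should come early. The forecaster argued that a cage with a conjugated product and an amino donor should fragment over a lower barrier than an unsubstituted saturated analogue would.

The calculation takes up these points one at a time, beginning with the bond at the amino-bearing carbon. The cage starts with C1-N6 measuring 1.50 Å at the reactant end of the path, and the optimised saddle point has C1-N6 measuring 1.82 Å at the transition state. The forecast of 2.30 Å for C1-N6 turned out 0.48 Å too long. The other breaking bond comes next. The cage starts with N7-C9 measuring 1.48 Å at the reactant end of the path, and the saddle point has N7-C9 measuring 1.66 Å at the transition state. The forecast of 2.00 Å for N7-C9 turned out 0.34 Å too long. Side by side, N7-C9 at the transition state, 1.66 Å, is shorter than C1-N6, 1.82 Å.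

Lengths are one measure of the change in bonding, and bond orders are another. For what comes now, the charges are IAO charges and the bond orders are of Wiberg's kind, in the IAO basis, at B3LYP-D3(BJ)/def2-SVP. The saddle point gives the breaking bonds a C1-N6 bond order of 0.54 at the transition state and an N7-C9 bond order of 0.72. The ring that remains shows a C1-N3 bond order of 1.17, a C9-N4 bond order of 1.18 and an N4-N3 bond order of 1.62. The departing pair of nitrogen atoms has an N6-N7 bond order of 2.23. Along the path the bonds change in one stage. In terms of progress, C1-N6 has covered 42% of the way to its product bond order at the transition state, and N7-C9 has covered 27% of the way to its product bond order. On average the two breaking bonds stand at 34% of their change in bond order. As for the place of the saddle point on the path, the blind forecast that the transition state would be early holds: the transition state is early.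

The energies remain to be told. For these, here the level is ωB97X-D/def2-SVP//B3LYP-D3(BJ)/def2-SVP in the gas phase, energies are told in free energy (harmonic, 1 M) and a barrier is measured from the minimum at the reactant end of the path, save where something else is named. The whole step comes to a -52.2 kcal/mol reaction energy at ωB97X-D/def2-SVP//B3LYP-D3(BJ)/def2-SVP in the gas phase, in free energy (harmonic, 1 M), between the minima at the two ends of the path. To leave the cage, the molecule must cross a 6.7 kcal/mol barrier at ωB97X-D/def2-SVP//B3LYP-D3(BJ)/def2-SVP in the gas phase, in free energy (harmonic, 1 M), above the minimum at the reactant end of the path. The blind forecast of 24.0 kcal/mol for the barrier in free energy (harmonic, 1 M) above the minimum at the reactant end of the path at ωB97X-D/def2-SVP//B3LYP-D3(BJ)/def2-SVP in the gas phase turned out 17.3 kcal/mol too high.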